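`C/[N:8]=[N+:3](\C)[N-:9]C.FC(F)[C:5]#[CH:6]>>C[N:8]1[N:3](C)[N:9](C)[C:5](C(F)F)=[CH:6]1`

`C/[N:8]=[N+:3](\C)[N-:9]C.FC(F)(F)[C:5]#[CH:6]>>C[N:8]1[N:3](C)[N:9](C)[C:5](C(F)(F)F)=[CH:6]1`

Taken from left to right as drawn, the one reaction is a 1,3-dipolar cycloaddition of an azimine to an alkyne and so is the other.

The difluoromethyl member and the trifluoromethyl member start from the same azimine, with a methyl group on each of its three nitrogens: N3 stands in the middle and carries the positive charge, N9 carries the negative charge, and N8 is joined to N3 by a double bond. On the left-hand side of each reaction stand two separate molecules, this azimine and a terminal alkyne with a triple bond between C5 and C6. C6 carries a hydrogen. On the right-hand side of each stands one molecule, a ring of five atoms, N8, N3, N9, C5 and C6, with the formal charges gone. The change of bonds is the same in both members. Two bonds form: N8-C6 and N9-C5. N8-N3 drops to a single bond, and C6-C5 drops to a double bond. The one group that is changed is the group on C5. In the difluoromethyl member, its carbon carries two fluorines and a hydrogen; in the trifluoromethyl member, it carries three fluorines. On both sides of each reaction this group stands directly on C5, one of the atoms whose bonds change.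

The level B3LYP-D3(BJ)/def2-SVP and the gas phase are common to the four reaction energies; the four numbers rest on the structures optimised at B3LYP-D3(BJ)/def2-SVP, on which the harmonic frequencies are computed at the same level; two reaction energies within 1.0 kcal/mol of each other are too close to call; otherwise the more negative one is named as the lower; a reaction energy is, for both members, the difference between the separate, relaxed molecules of the two sides, left-hand side subtracted from right-hand side; each free energy is that of ideal gases at 1 atm and 298.15 K; a product that is one molecule has less free motion than the two reactants had, and only the free energy counts that loss of entropy.

The difluoromethyl member's reaction energy in electronic energy amounts to -59.8 kcal/mol, the trifluoromethyl member's to -61.2 kcal/mol, so that the trifluoromethyl member lies 1.4 kcal/mol lower.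

The difluoromethyl member has a reaction energy of -42.6 kcal/mol in free energy, the trifluoromethyl member one of -44.8 kcal/mol, so that the trifluoromethyl member lies 2.2 kcal/mol lower.

Run the trifluoromethyl member's reaction forwards and the difluoromethyl member's backwards, on paper: the energy of that exchange is the trifluoromethyl member's reaction energy less the difluoromethyl member's.

The step from electronic energy to free energy changes the reaction energy of the difluoromethyl member by +17.2 kcal/mol and that of the trifluoromethyl member by +16.4 kcal/mol; with its sign, the difference is -1.4 kcal/mol before and -2.2 kcal/mol after the change, 0.8 kcal/mol apart.

The count for this class covers 570 pairs built from 377 reactions: 0.7 kcal/mol is the median size of a difference's change, 17.1 kcal/mol that of a reaction energy's shift; in eight pairs out of ten the change is 1.3 kcal/mol or less; a lower member can be named in electronic energy in 447 pairs: in free energy the same member is lower in 418, the other in 1, and the call is too close in 28; that count includes this pair.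

Given a further pair from this class, take the difference in free energy to be its value in electronic energy: within 1.3 kcal/mol of that value eight times out of ten; the ranking is kept in 418 of 447 ranked pairs; one reaction energy alone shifts by 17.1 kcal/mol in the median, at least double the 0.7 kcal/mol of a difference; agreement between the two settings is counted; the accuracy of the harmonic treatment is a separate matter.

In this pair the difference changes by 0.8 kcal/mol, within the rule's 1.3 kcal/mol; and the trifluoromethyl member keeps the lower reaction energy from electronic energy to free energy.

How often such an estimate holds was counted on some computed cases of the class; for further cases it may hold less often.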